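`FC(F)[CH2:1][OH:4].COC[C:8](C)=[O:7]`

Start with what you can read off the drawing. You have two molecules on the left. In the alcohol, C1 carries the oxygen O4 and two hydrogens, one of them named H1; H4 sits on O4, and the neighbour of C1 is a carbon bearing two fluorines. In the ketone, C8 is the carbonyl carbon, double-bonded to O7, and it also carries a methyl group and a methoxymethyl group.

Here is the reaction with its labels: `FC(F)[CH2:1][OH:4].COC[C:8](C)=[O:7]>>FC(F)[CH:1]=[O:4].COC[C@H:8](C)[OH:7]`

What kind of step is this? The step drawn here, read from left to right, is an uncatalysed transfer of two hydrogens from an alcohol to a carbonyl group.

Now read the changes off the two sides. H1 leaves C1 and ends on C8, and H4 leaves O4 and ends on O7. So H1-C1 and O4-H4 break, while H1-C8 and H4-O7 form. On the alcohol side, C1-O4 rises to a double bond, which gives an aldehyde. On the ketone side, C8-O7 drops to a single bond, which gives a secondary alcohol, and C8 in that drawn product bears four different groups: H1, the oxygen O7, the methyl group and the methoxymethyl group.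

Two matters stay open for our walk along the path: where the transition state lies, and how the bonds change relative to one another.

You need two conventions for everything that comes next. The setting, unless another is named: electronic energy, B3LYP-D3(BJ)/def2-SVP, the gas phase, with a barrier measured from the complex of the two partners. By bond order is meant the Wiberg bond order in the IAO basis.

Now the path. Keep your eye on the two hydrogens, H1 and H4, and on the four bonds they share between them. At 24% of the stretch of the path in which the bonds change, the electronic energy at B3LYP-D3(BJ)/def2-SVP in the gas phase is 26.6 kcal/mol above the complex of the two partners, with H1-C8 at 1.55 Å (bond order 0.18), H4-O7 at 1.36 Å (0.25), H1-C1 at 1.16 Å (0.74), O4-H4 at 1.04 Å (0.62).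

So where does the transition state lie? The transition state is reached at 36% of the stretch of the path in which the bonds change. At that point the calculation arrives at a barrier of 35.3 kcal/mol at B3LYP-D3(BJ)/def2-SVP in the gas phase, in electronic energy, above the complex of the two partners. Beside it the calculation sets a barrier of 41.4 kcal/mol at ωB97M-V/def2-TZVP//B3LYP-D3(BJ)/def2-SVP in the gas phase, in electronic energy, above the complex of the two partners.

How far have the four bonds come there? At the transition state the four forming and breaking bonds stand, on average, at 53% of their change in bond order; under 40% counts as early and over 60% as late, so it is central; the per cent of the stretch measures something else, the place on the way.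

Do H4-O7 and H1-C8 change together or one after the other? Along the path H4-O7 and H1-C8 change together.

And how do the two bonds at each hydrogen stand against each other at the transition state? At the transition state, H4-O7 and O4-H4 are about equally far along, and at the transition state, H1-C1 and H1-C8 are about equally far along. The path has a single stage.

Look once more at H1-C8 and H4-O7, and at H1-C1 and O4-H4. At 99% of the stretch of the path in which the bonds change, the electronic energy at B3LYP-D3(BJ)/def2-SVP in the gas phase is 22.4 kcal/mol above the complex of the two partners, with H1-C8 at 1.11 Å (bond order 0.86), H4-O7 at 0.97 Å (0.81), H1-C1 at 1.89 Å (0.06), O4-H4 at 1.83 Å (0.07).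

The path goes on beyond the point at 99% of that stretch: the energy there is still 5.2 kcal/mol above the minimum at the product end of the path. The calculation finds a 17.2 kcal/mol reaction energy at B3LYP-D3(BJ)/def2-SVP in the gas phase, in electronic energy, between the minima at the two ends of the path.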